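The five-membered ring of `C[C@@H:1]1[C:4](c2ccoc2)=[CH:2][CH2:8][S:6]1(=O)=O` holds one sulfur atom, S6, which carries two oxo oxygens and is bonded to C1 and C8. C1 is a stereocentre bearing a methyl group and one hydrogen, and C8 is a methylene carbon. Between them stand C4 and C2, joined by the ring's double bond: C4 bears a furan ring, attached through one of its beta carbons, and C2 bears one hydrogen. The reaction as drawn is `C[C@@H:1]1[C:4](c2ccoc2)=[CH:2][CH2:8][S:6]1(=O)=O>>C/[CH:1]=[C:4](\c1ccoc1)[CH:2]=[CH2:8].O=[S:6]=O`. As drawn, from left to right, this step is a cheletropic loss of sulfur dioxide from a 3-sulfolene to a diene. Two bonds break, C1-S6 and C8-S6, and S6 with its two oxygens becomes the free molecule `O=S=O`. In the carbon skeleton, C1-C4 rises to a double bond, C2-C8 rises to a double bond, and C4-C2 drops to a single bond. The ring is gone in the open-chain diene `[CH2:8]=[CH:2]/[C:4](=[CH:1]/C)c1ccoc1`, where C1 is an alkene carbon bearing the methyl group and one hydrogen, and C8 is a terminal methylene carbon. In this class one molecule passes through the saddle point; its barriers here are measured from the reactant at its lowest located minimum, at B3LYP-D3(BJ)/def2-SVP, gas phase, on that level's own geometries and harmonic frequencies. To the electronic barrier is added the change in zero-point energy, the energy that a molecule's vibrations keep even at absolute zero. The electronic barrier of this step, 21.3 kcal/mol, becomes 19.4 kcal/mol with zero-point energy: the correction amounts to -1.9 kcal/mol. In the 488 steps counted for this class the median correction is -2.0 kcal/mol, four in five from -2.2 kcal/mol to -1.7 kcal/mol; this step's correction lies inside that range. On a further step of the class take 2.0 kcal/mol off the electronic barrier and keep a margin of 0.3 kcal/mol: that held in at least four of five counted steps. Here: 19.3 kcal/mol with the median correction, 19.4 kcal/mol by the calculation: 0.1 kcal/mol apart, inside the margin. This step's electronic barrier is better taken from ωB97M-V/def2-TZVP, which on the same geometries gives 34.4 kcal/mol.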